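Bonds to make and break in `CC[B:9](CC)[CH2:3][C:2](C1OCCO1)=[O:1]>>CC[B:9](CC)[O:1][C:2](C1OCCO1)=[CH2:3]`: B9-O1 has to form and B9-C3 has to break. The step drawn here, read from left to right, is a 1,3-shift of boron from carbon to oxygen in an alpha-boryl ketone. The reactant `CC[B:9](CC)[CH2:3][C:2](=[O:1])C1OCCO1` is a ketone. Its carbonyl carbon C2 is double-bonded to O1 and carries two carbon substituents. One is the methylene carbon C3. The other is a five-membered ring with two oxygens, attached through the ring carbon that lies between those two oxygens; that ring carbon also bears one hydrogen. C3 bears two hydrogens and the boron B9. B9 has three carbon neighbours: C3 and the two ethyl groups. The chain from B9 through C3 and C2 to O1 has four atoms, with boron at one end and oxygen at the other. What is new in the product `[CH2:3]=[C:2]([O:1][B:9](CC)CC)C1OCCO1`: B9-O1 is a new bond, C3-C2 rises to a double bond, and C2-O1 drops to a single bond. B9 now bears O1 and the two ethyl groups, O1 links B9 to C2, and C3 is a terminal methylene. The class here is one where one molecule passes through the saddle point; the barriers stand above the reactant at its lowest located minimum, and B3LYP-D3(BJ)/def2-SVP, gas phase, supplied energies, geometries and harmonic frequencies. The zero-point energy is the vibrational energy left at absolute zero; the saddle point's share less the starting point's is added to the electronic barrier. This step shows 15.7 kcal/mol as electronic barrier and 14.6 kcal/mol with zero-point energy, hence a correction of -1.1 kcal/mol. Four in five of 88 counted steps of the class show a correction from -2.0 kcal/mol to -0.1 kcal/mol, median -1.4 kcal/mol; this step's correction lies inside that range. The electronic barrier of a further step, lowered by 1.4 kcal/mol, estimates the barrier with zero-point energy; the margin, 1.3 kcal/mol, was enough for at least four in five counted steps. The rule's answer for this step is 14.3 kcal/mol, the calculated barrier 14.6 kcal/mol; they part by 0.3 kcal/mol: inside the margin.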